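Both molecules on the left of `O=[C:2]=[CH:6]Cl.O=[C:8]=[CH:9]Cl>>O=[C:2]1[C@@H:6](Cl)[C:8](=O)[C@@H:9]1Cl` are the same chloroketene: C6 and C9 each carry a chlorine and a hydrogen, and each is double-bonded to a carbon, C2 or C8, which has a double bond to oxygen as well. As drawn, from left to right, this step is a [2+2] cycloaddition of two ketenes to a cyclobutane-1,3-dione. The labels tell the two molecules apart, with C2 and C6 in one and C8 and C9 in the other. The chlorine-bearing carbon C6 of the one bonds to the carbonyl carbon of the other, and C6-C8 forms. In the same step C2-C9 forms, pairing the remaining two carbons. C6-C2 drops to a single bond, and C9-C8 drops to a single bond. The product has a four-membered ring, with the carbonyl carbons C2 and C8 across it from each other. The level is B3LYP-D3(BJ)/def2-SVP throughout, and the kind of energy is electronic; the zero of every barrier is the separated molecules; the structures are the gas-phase ones throughout, and a solvent model is laid on them in single-point calculations. From the gas phase to a conductor-like polarizable continuum model of acetonitrile this step's barrier goes from 11.0 kcal/mol to 5.2 kcal/mol; the shift with the change of medium is -5.8 kcal/mol. With 45 steps of this class counted, the median of the shifts is -4.7 kcal/mol, and -6.5 kcal/mol to -3.3 kcal/mol is the span of eight in ten; this step is one of the counted; it lies within that span. If a further step of this class is in question, the barrier in the gas phase less 4.7 kcal/mol serves as the estimate of the one in the conductor-like model of acetonitrile, the margin being 1.8 kcal/mol, the span's greatest distance from the median; the margin is on the shift alone, not on how true the continuum model is. Carried out on this step, the rule gives 11.0 kcal/mol less 4.7 kcal/mol, that is 6.3 kcal/mol; the barrier computed in the conductor-like model of acetonitrile is 5.2 kcal/mol, a distance of 1.1 kcal/mol, inside the margin; the barrier in the gas phase, left as it is, lies 5.8 kcal/mol from the value computed in the conductor-like model of acetonitrile.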